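This molecule has a thiophene and a pair of cyclohexanes, joined through a chain of nitrogens. `c1c(c(sc1C#CC(C)(C)C)C(O)=O)N(C([C@H]1CC[C@@H](CC1)C)=O)[N:6](C)[C@H:8]1[CH2:7][CH2:4][C@@H:2]([CH2:1][CH2:3]1)[OH:5]` The thiophene carries a tert-butyl alkyne and a carboxylic acid, and the carbon next to the acid bears a nitrogen. That nitrogen holds the amide of the methylcyclohexane and is bonded to N6. N6 carries a methyl group and joins the other cyclohexane at C8, and this ring bears the hydroxyl O5 on C2, opposite C8. No bond forms or breaks in this step, and the start and end are drawn alike. The moving part is the hydroxyl-bearing ring, which runs C8-C7-C4-C2-C1-C3 and closes back on C8. The step is a cyclohexane ring passing out of its chair. The chair is the one in which N6 on C8 is equatorial and O5 on C2 is equatorial. OrbMol v2 (a neural network potential) gave both energies and geometries.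

The forecaster, with the drawing and the motion in hand, began from the parent cyclohexane: substituents on opposite ring carbons, both equatorial at the start, left the starting chair nearly free of strain. The climb, in this reading, came mostly from torsional strain at a half-chair-like geometry, where the ring carbons neared coplanarity and neighbouring bonds eclipsed, and the twist-boat was pictured as a shallower, higher-lying form with leftover eclipsing and a weak flagpole contact. The hydroxyl O5 on C2 seemed too small to change much, as it could stay pseudo-equatorial and sat too far from the amide or acid to form a hydrogen bond across the ring. The group on C8 looked more important, with N6, its methyl and its amide-bearing nitrogen crowding the hydrogens on C3 and C7. Still, the forecaster reasoned that N6 could stay pseudo-equatorial through the motion, leaving only slight gauche crowding, on the mistaken premise that a trans pair on opposite carbons fitted the roomy pseudo-equatorial positions of the twist-boat, where only a cis pair on those carbons can have both groups pseudo-equatorial. Any flattening cost at C8 seemed minor too, and perhaps avoidable by placing the flat section on the far side of the ring, around C1, C2 and C4. The forecast therefore settled on values near the parent ring's, nudged slightly upward, for both the barrier and the endpoint.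

Now for the calculation. The potential was trained to match ωB97M-V/def2-TZVPD. A chair lies at the start and a twist-boat at the end. The ring's puckering amplitude is 0.59 Å in the chair, 0.59 Å at the saddle point and 0.77 Å in the twist-boat. The scale is gas-phase electronic energy, from the first minimum, except where stated. The ring makes a climb of 10.9 kcal/mol in electronic energy to the saddle point. One initial conformer stands behind the barrier. For the barrier in electronic energy the guess was 10.8 kcal/mol, 0.1 kcal/mol too low.

Then the endpoint. The second minimum sits 5.5 kcal/mol above the first in electronic energy. The guess for end minus start in electronic energy, 5.8 kcal/mol, was 0.3 kcal/mol too high. The profile also carries a return barrier of 5.4 kcal/mol in electronic energy. For planning, take a barrier of 10.4 kcal/mol in free energy at 298 K, Grimme's treatment of low modes. The free energy of the step at 298 K comes to 5.2 kcal/mol. The step stops short of the inverted chair, which was not computed.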